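I look at the step as drawn: `C[C:9](F)=[C:2]=O.FC(F)[CH:5]=[O:8]>>C[C@:9]1(F)[C:2](=O)[O:8][C@H:5]1C(F)F`. C9 carries a methyl group and a fluorine, and it is double-bonded to C2. C2 also carries a doubly bonded oxygen. C5 carries a hydrogen and a difluoromethyl group, and it is double-bonded to O8. The product as drawn holds a four-membered ring. C9-C5 forms and C2-O8 forms. C9-C2 drops to a single bond, and C5-O8 drops to a single bond. As drawn, from left to right, this step is a [2+2] cycloaddition of a ketene with a carbonyl compound to a beta-lactone.

What would one expect from these structures? The forecaster reasoned that O8 should attack an electrophilic C2 and that C9 should bond to C5. The forecaster pictured a polarized, asynchronous path. It reasoned that the fluorine on C9 should activate the ketene. The forecaster thought that the difluoromethyl group on C5 should help C9-C5 close, but it also thought that O8 would be a weaker nucleophile. The forecaster concluded that these effects should partly cancel. It judged that the barrier would come out somewhat below that of a purely hydrocarbon ketene with an aldehyde.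

And the energy of the whole step? The forecaster reasoned that two pi bonds would become two sigma bonds. It expected the conversion of ketene to ester to be strongly favourable. The forecaster thought that the four-membered ring would eat a large part of the gain, and it expected a step clearly downhill but not enormously so.

Now I need a number. Barriers are counted from the separated molecules; unless something else is named they are given in electronic energy, in the gas phase, at ωB97M-V/def2-TZVP//B3LYP-D3(BJ)/def2-SVP. For this step the calculation arrives at a barrier in electronic energy above the separated molecules at ωB97M-V/def2-TZVP//B3LYP-D3(BJ)/def2-SVP in the gas phase that comes to 20.5 kcal/mol. The blind forecast of 26.0 kcal/mol for the barrier in electronic energy above the separated molecules at ωB97M-V/def2-TZVP//B3LYP-D3(BJ)/def2-SVP in the gas phase came out 5.5 kcal/mol too high.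

Does that number depend on the method? I keep the geometries and change the level. The barrier in electronic energy above the separated molecules in the gas phase, always with the saddle point and the minima on both sides as optimised at B3LYP-D3(BJ)/def2-SVP, comes to 14.6 kcal/mol at B3LYP-D3(BJ)/def2-SVP, 20.8 kcal/mol at M06-2X/6-311+G(d,p), 16.8 kcal/mol at M06-2X/6-31G(d), 15.9 kcal/mol at PBE0-D3(BJ)/def2-TZVP and 20.5 kcal/mol at ωB97M-V/def2-TZVP. Next I take each level against the one that made the geometries. First, in electronic energy in the gas phase, the change from B3LYP-D3(BJ)/def2-SVP to PBE0-D3(BJ)/def2-TZVP//B3LYP-D3(BJ)/def2-SVP raises the barrier, counted from the separated molecules, by 1.3 kcal/mol. Next, in electronic energy in the gas phase, the change from B3LYP-D3(BJ)/def2-SVP to M06-2X/6-31G(d)//B3LYP-D3(BJ)/def2-SVP raises the barrier, counted from the separated molecules, by 2.2 kcal/mol. And finally, in electronic energy in the gas phase, the change from B3LYP-D3(BJ)/def2-SVP to M06-2X/6-311+G(d,p)//B3LYP-D3(BJ)/def2-SVP raises the barrier, counted from the separated molecules, by 6.2 kcal/mol.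

Now the energy of the whole step, which ends in the beta-lactone `C[C@]1(F)C(=O)O[C@H]1C(F)F`. I read off a reaction energy in electronic energy between the minima at the two ends of the path at ωB97M-V/def2-TZVP//B3LYP-D3(BJ)/def2-SVP in the gas phase that comes to -46.5 kcal/mol. Beside it stands a reaction energy in electronic energy between the minima at the two ends of the path at B3LYP-D3(BJ)/def2-SVP in the gas phase that comes to -43.5 kcal/mol. I also want a reaction energy in electronic energy between the separate, relaxed molecules of the two sides at ωB97M-V/def2-TZVP//B3LYP-D3(BJ)/def2-SVP in the gas phase that comes to -50.1 kcal/mol. The blind forecast of -25.0 kcal/mol for the reaction energy in electronic energy between the separate, relaxed molecules of the two sides at ωB97M-V/def2-TZVP//B3LYP-D3(BJ)/def2-SVP in the gas phase came out 25.1 kcal/mol too high.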